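The forecaster saw the structures and the bonds that change, and none of the numbers of the calculation. It had this step before it: `C(N1CCCCC1)c1[c:6](O)[cH:9][cH:4]c(/C=C2/C(=O)c3cc(OC)c(OC)cc3OC2)c1.[CH3:5]>>C1N(CC2C=C(/C=C3/C(c4cc(c(OC)cc4OC3)OC)=O)[CH:4][C@H:9]([C:6]=2O)[CH3:5])CCCC1`

As drawn, the step is an addition of a small carbon radical to a ring carbon of a six-membered aromatic ring.

What can the drawing itself tell? C5 is the carbon of the methyl radical. C9 is a ring carbon that carries a hydrogen, and it stands between C4 and C6. C6 bears the hydroxyl group. C9-C5 forms, and in the product C9 carries both the methyl group and its hydrogen. The unpaired electron is drawn on C4 in the product.

How high should the barrier be? The forecaster reasoned that methyl addition to a benzene ring has an electronic barrier because the ring must begin to lose its aromatic character. It thought the hydroxyl group and the extended conjugation should lower that barrier slightly. It argued that two species becoming one should add an entropy penalty from lost translation and rotation. The forecaster concluded that the electronic part and this penalty should give the free energy barrier.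

How long should the forming bond be at the transition state? The forecaster reasoned that the addition should release energy. It expected an early transition state with a long forming bond. It reasoned from forming bonds in such additions to arenes to fix a length for C9-C5.

What stands behind the numbers that come next? Barriers count from the isolated molecules, as gas-phase free energy (low modes after Grimme, 1 atm and 298 K). OrbMol v2 (a neural network potential) yielded both energies and geometries.

How high does the barrier lie? The computation gives a 19.3 kcal/mol barrier for the methyl radical joining C9. The blind guess of 18.0 kcal/mol for the barrier ended up 1.3 kcal/mol too low. The barrier is that of one starting conformer.

And the energy of the step as a whole? The step as drawn carries a reaction energy that comes to -3.9 kcal/mol between the isolated, relaxed molecules of the two sides.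

What happens to the ring next to the new bond? C4-C9 and C9-C6 flank C9. The ring has C4-C9 of length 1.38 Å in the path's first minimum beside C9-C6 of length 1.39 Å at the start of the path. The next picture has C4-C9 of length 1.41 Å in the transition state beside C9-C6 of length 1.42 Å at the saddle point. The third picture holds a C4-C9 distance of 1.50 Å at the path's end beside C9-C6 measuring 1.50 Å in the path's last minimum.

What of the new bond itself? The finished bond has C9-C5 measuring 1.54 Å at the product end of the path. The forming bond stands at a C9-C5 distance of 2.17 Å in the transition state. The forecast of 2.27 Å for C9-C5 came out 0.10 Å too long. The potential imitates ωB97M-V with def2-TZVPD. A correction fitted to DFT on related steps raised the energy of the separated reactants by four tenths of a kcal/mol.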